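Bonds first. In `Fc1cc(F)cc([C:2]#[N+:4][N-:7][C:8](C(F)(F)F)=[CH2:1])c1>>Fc1cc(F)cc([C:2]2=[N:4][N:7]=[C:8](C(F)(F)F)[CH2:1]2)c1` I have to make C2-C1, and I break no bond outright. Now I read the left side atom by atom. C2 carries the difluorophenyl ring and is triple-bonded to N4. N4 bears the formal plus charge. N7 bears the formal minus charge and is joined to N4 on one side and to C8 on the other. C8 carries the trifluoromethyl group and a double bond to C1. C1 is a methylene end. The chain runs C2, N4, N7, C8, C1, five atoms in all, so joining its two ends closes a five-membered ring.

The right side carries no formal charges. Its ring holds C2, N4, N7, C8 and C1. C2 keeps the difluorophenyl ring and C8 keeps the trifluoromethyl group. C1 sits between C8 and C2 as the ring's methylene, with its two hydrogens still in place. Next I do the bookkeeping of the drawing, one bond at a time. C8-C1 drops to a single bond. N7-C8 rises to a double bond. C2-N4 goes from triple to double as drawn.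

As drawn, from left to right, this step is a 1,5-electrocyclisation of an N-vinyl nitrile imine.

The drawing leaves the heights and the places along the path open. I walk the path from the reactant end, and I fix my conventions now. The level is B3LYP-D3(BJ)/def2-SVP in the gas phase, the energies are given in electronic energy and a barrier is counted from the minimum at the reactant end of the path, unless something else is named. The charges are IAO charges and the bond orders are of Wiberg's kind, in the IAO basis.

The atoms to watch are C2 and C1, the two ends of the chain. 1% of the way along the stretch of the path in which the bonds change, the electronic energy at B3LYP-D3(BJ)/def2-SVP in the gas phase lies 14.6 kcal/mol above the minimum at the reactant end of the path; C2-C1 measures 2.71 Å (bond order 0.12).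

Now I go to the top of the climb. Where does the transition state lie? The transition state lies at 33% of the stretch of the path in which the bonds change. How high is that barrier? The calculation gives a 19.6 kcal/mol barrier at B3LYP-D3(BJ)/def2-SVP in the gas phase, in electronic energy, above the minimum at the reactant end of the path. Beside it stands a 15.7 kcal/mol barrier at ωB97M-V/def2-TZVP//B3LYP-D3(BJ)/def2-SVP in the gas phase, in electronic energy, above the minimum at the reactant end of the path.

How far has the forming bond C2-C1 come at that point? At the transition state the forming bond stands at 28% of its change in bond order; under 40% counts as early and over 60% as late, so it is early; the per cent of the stretch measures something else, the place on the way. Along the path the bonds change in one stage.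

Where along the stretch does C2-C1 reach the midpoint of its change? C2-C1 is half changed at 49% of the stretch of the path in which the bonds change.

I stay with C2 and C1 once more. 50% of the way along the stretch of the path in which the bonds change, the electronic energy at B3LYP-D3(BJ)/def2-SVP in the gas phase lies 16.4 kcal/mol above the minimum at the reactant end of the path; C2-C1 measures 2.20 Å (bond order 0.55). From the point at 50% of that stretch the energy has 53.6 kcal/mol yet to fall to the minimum at the product end of the path. The whole step carries a -37.2 kcal/mol reaction energy at B3LYP-D3(BJ)/def2-SVP in the gas phase, in electronic energy, between the minima at the two ends of the path. For steps of this kind the more reliable ωB97M-V/def2-TZVP puts the reaction energy about 11 kcal/mol lower than B3LYP-D3(BJ)/def2-SVP does, which would make it about -48 kcal/mol for this step.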